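What barrier, and which lengths of the forming and breaking bonds at the saddle point, does the calculation give for the step `c1(c2c(cccc2)oc1CC)C(c1c(Br)[c:5](ccc1)[O-:1])=O.C=C[CH2:2][Br:7]>>c1(CC)oc2ccccc2c1C(=O)c1ccc[c:5]([O:1][CH2:2]C=C)c1Br.[Br-:7]`?

On seeing the structures the forecaster pictured O1 attacking C2 from the back side as bromide left. The forecaster reasoned that the charge of the aryloxide would be spread into the ring and stabilised by the ortho bromine and the aroyl group. The forecaster judged O1 a weaker nucleophile than a simple alkoxide and expected a higher barrier than for a small localised anion. The vinyl group should lower the barrier compared with a saturated primary halide. The forecaster thought that contacts between the anion and the polarised hydrogens of the allyl bromide would add somewhat to the barrier. The forecaster judged bromide a stabilised anion and expected an exothermic step. A moderately early transition state should come with that, with O1-C2 long and C2-Br7 stretched. The forecaster guessed a value for the barrier and a length for each of these two bonds.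

The drawn structures fix what changes. In the substrate O1 is the charged oxygen on ring carbon C5, and C2 of the allyl bromide is the methylene carbon bonded to Br7. O1-C2 forms and C2-Br7 breaks, which releases bromide.

The change drawn is an SN2 attack on an alkyl halide by an aryloxide.

The source of the coordinates and energies is OrbMol v2, which is a neural network potential.

The measure is gas-phase free energy (low modes after Grimme, at 298 K and 1 atm), from the complex of the two partners, where nothing else is named.

For this step the calculation yields a 14.0 kcal/mol barrier. One initial conformer lies behind the barrier.

The blind forecast of 13.0 kcal/mol for the barrier turned out 1.0 kcal/mol too low.

GFN2-xTB supplied both the charges and the Wiberg bond orders.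

The bonds around the reacting oxygen then show an O1-C2 bond order of 0.28 in the transition structure, a C2-Br7 bond order of 0.46 and a C5-O1 bond order of 1.34.

As for the two partners, the substrate has given up charge at the transition state, and the allyl bromide has taken up charge at the transition state.

The remaining question is the geometry of the two changing bonds. The breaking bond has a C2-Br7 length of 1.98 Å at the reactant end and C2-Br7 measuring 2.50 Å at the saddle.

The guess of 2.37 Å for C2-Br7 proved 0.13 Å too short.

The forming bond, in turn, has an O1-C2 separation of 1.44 Å at the path's end and O1-C2 measuring 2.06 Å in the transition structure.

The guess of 2.03 Å for O1-C2 was 0.03 Å too short. The potential was built to copy ωB97M-V in def2-TZVPD.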